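The forecaster saw two drawings and a list of bonds, and no number. The reactant is `[H]/N=[C:9](\C#N)[C:5](=[O:2])[N:1](C)O`. The products are `[O+:2]#[C-:5]` and `[H]/N=[C:9](\C#N)[N:1](C)O`. The level and the medium were named as well. No energy, no length and no bond order of the calculation was at hand.

What do the drawings say by themselves? C5 is the carbonyl carbon, joined to O2, to N1 and to C9. N1 bears a methyl group and a hydroxyl group. C9 bears the imine nitrogen and the cyano group. In the products C5 and O2 have left as carbon monoxide, and N1 is attached to C9. N1-C9 forms, C5-C9 breaks, N1-C5 breaks. The three atoms N1, C5 and C9 make a ring of three at the saddle point, and O2 stands outside it.

How high would the barrier be? The forecaster reasoned that the imine nitrogen and the cyano group would make C9 ready to accept the lone pair of N1. It thought that the hydroxyl group on N1 would leave that lone pair usable for the migration. The forecaster argued that breaking both bonds to C5 at once should be costly, and it expected no strong driving force from the products. The forecaster concluded that the barrier should be that of a carbon monoxide extrusion, and it expected the pairing of N1 and C9 to soften it somewhat.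

What would the saddle point look like? The forecaster pictured N1 roughly midway in its shift between C5 and C9. It expected the new bond to be partly made but still long. The forecaster thought that the bond between C5 and C9 would be stretched clearly beyond a single bond. With neither side thought to dominate, the transition state was expected to be central.

Now the geometry as optimised. The new bond comes out as N1-C9 measuring 1.61 Å at the transition state, on its way to N1-C9 measuring 1.36 Å at the product end of the path. On this distance, the blind forecast of 1.80 Å for N1-C9 at the transition state came out 0.19 Å too long.

The next bond to ask about is the one from the carbonyl carbon to C9. The path starts with C5-C9 measuring 1.52 Å at the reactant end of the path and reaches the saddle point with C5-C9 measuring 1.62 Å at the transition state. The forecast of 2.05 Å for C5-C9 came out 0.43 Å too long.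

The third side of the ring is the bond from N1 to the carbonyl carbon. The calculation has N1-C5 measuring 1.36 Å at the reactant end of the path and N1-C5 measuring 1.72 Å at the transition state.

How far has each bond come? A word on terms: by bond order is meant the Wiberg bond order in the IAO basis, by charge the IAO charge. At the saddle point the ring holds N1-C9 with a bond order of 0.72 at the transition state, C5-C9 with a bond order of 0.71 and N1-C5 with a bond order of 0.59. Outside the ring stands C5-O2 with a bond order of 2.08. In terms of progress, N1-C9 has covered 59% of the way to its product bond order, while C5-C9 has covered 25% of the way to its product bond order. For the other breaking bond, N1-C5 has covered 53% of the way to its product bond order. Of the two breaking bonds, N1-C5 is further along than C5-C9 at the transition state. Over the whole set, the three forming and breaking bonds have made 46% of their change in bond order on average at the transition state. As to where that puts the saddle point along the path, the blind forecast that the transition state would be central holds: the saddle point is central.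

What does all this cost? The convention comes in here: unless something else is named, an energy here is an electronic energy at B3LYP-D3(BJ)/def2-SVP in the gas phase, and a barrier is counted from the minimum at the reactant end of the path. From one end of the path to the other the calculation gives an 11.5 kcal/mol reaction energy in electronic energy between the minima at the two ends of the path at B3LYP-D3(BJ)/def2-SVP in the gas phase. Single points on the same geometries yield a barrier of 71.1 kcal/mol in electronic energy above the minimum at the reactant end of the path at M06-2X/def2-TZVP//B3LYP-D3(BJ)/def2-SVP in the gas phase. The other functional returns a barrier of 71.1 kcal/mol in electronic energy above the minimum at the reactant end of the path at ωB97M-V/def2-TZVP//B3LYP-D3(BJ)/def2-SVP in the gas phase. The optimisation itself finds a barrier of 73.5 kcal/mol in electronic energy above the minimum at the reactant end of the path at B3LYP-D3(BJ)/def2-SVP in the gas phase. For the height of the climb, the blind forecast of 38.0 kcal/mol for the barrier in electronic energy above the minimum at the reactant end of the path at B3LYP-D3(BJ)/def2-SVP in the gas phase came out 35.5 kcal/mol too low. With the geometries unchanged, a better level, ωB97M-V/def2-TZVP, gives this step a reaction energy of +2.4 kcal/mol.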